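Two bonds have to be made in `C/[N+:8]([CH2-:9])=[CH:5]/C#N.C[C:6]#[C:4]Br>>C[N:8]1[CH2:9][C:6](C)=[C:4](Br)[C@H:5]1C#N`: C5-C4 and C9-C6. As drawn, from left to right, this step is a 1,3-dipolar cycloaddition of an azomethine ylide to an alkyne. The ylide `[CH2-:9]/[N+:8](C)=[CH:5]\C#N` carries a methyl group on N8, which bears the formal positive charge. Of its two carbon ends, C9 is a methylene end with the formal negative charge, and C5 bears one hydrogen and the cyano group and is joined to N8 by a double bond as drawn. In the alkyne `C[C:6]#[C:4]Br`, C6 bears a methyl group and C4 a bromine atom. The new bonds join C5 to the bromine-bearing C4 and C9 to the methyl-bearing C6. Nothing is drawn as broken outright: C4-C6, a triple bond in the alkyne, stands as a double bond in the product, and the carbon-nitrogen double bond of the ylide stands as a single bond. In the product `C[C:6]1=[C:4](Br)[C@@H:5](C#N)[N:8](C)[CH2:9]1`, the four carbons close a five-membered ring with N8, which is neutral as drawn. C5 is now a stereocentre, bonded to N8, C4, hydrogen and the cyano carbon, and C4 and C6 are the two alkene carbons of the ring. Geometries from B3LYP-D3(BJ)/def2-SVP; on them electronic energies in the gas phase, barriers from the separated molecules. This step's barrier is 2.7 kcal/mol at B3LYP-D3(BJ)/def2-SVP and 4.8 kcal/mol at B3LYP-D3(BJ)/def2-TZVP: it moves by +2.1 kcal/mol. For that change the class's median is +2.6 kcal/mol over 49 steps computed alike; eight of ten lie between +2.1 kcal/mol and +3.0 kcal/mol; this step lies at the lower edge of that span. In eight of ten or more of these steps the class's median, added to the barrier at B3LYP-D3(BJ)/def2-SVP, gave the barrier at B3LYP-D3(BJ)/def2-TZVP to within 0.5 kcal/mol: on a next step of the class computed alike allow for that much. This step's own two misses: 2.1 kcal/mol with nothing added, 0.5 kcal/mol with the median added (5.3 kcal/mol against 4.8 kcal/mol); the second is within the allowance. This step is itself among the 49 steps counted.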